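Let us start with what is on the board: the two partners, `C/[CH:4]=[N+:6](/C)[O-:2]` and `C1COC([C:1]#[CH:5])O1`. C4 carries a methyl group and a hydrogen. N6 carries the second methyl group and the formal positive charge, and O2 carries the formal negative charge. At the other partner, C1 bears the acetal group, while C5 bears a hydrogen.

We draw the whole step as `C/[CH:4]=[N+:6](/C)[O-:2].C1COC([C:1]#[CH:5])O1>>C[C@H:4]1[N:6](C)[O:2][C:1](C2OCCO2)=[CH:5]1`.

The step drawn here, read from left to right, is a 1,3-dipolar cycloaddition of a nitrone to an alkyne.

Two bonds form: C4-C5 and O2-C1. C4-N6 drops to a single bond, and the triple bond C5-C1 is drawn as a double bond in the product. The new ring holds five atoms: C4, N6, O2, C1 and C5.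

How high should the climb be? The forecaster reasoned that the acetal group on C1 was a weak acceptor and offered little electronic activation. The forecaster judged the alkyne to be essentially unactivated. The forecaster thought that the two methyl groups would add a little hindrance at the forming C4-C5 bond. The forecaster expected the bending of the linear alkyne unit to cost energy at the transition state. It also expected dispersion to stabilise the complex from which the barrier is counted.

And how far down should the step go? The forecaster reasoned that one alkyne pi bond and the nitrone pi system would give way to two new single bonds. It expected a carbon-carbon double bond to remain in the ring. The forecaster concluded that the step should release a great deal of energy, somewhat more than the analogous alkene would.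

Now we need numbers, and for these, energies are given in electronic energy at ωB97M-V/def2-TZVP//B3LYP-D3(BJ)/def2-SVP in the gas phase and a barrier is counted from the complex of the two partners, unless something else is named.

For the climb to the saddle point, the calculation gives a barrier that comes to 18.8 kcal/mol in electronic energy above the complex of the two partners at ωB97M-V/def2-TZVP//B3LYP-D3(BJ)/def2-SVP in the gas phase.

On that height, the blind forecast of 17.0 kcal/mol for the barrier in electronic energy above the complex of the two partners at ωB97M-V/def2-TZVP//B3LYP-D3(BJ)/def2-SVP in the gas phase turned out 1.8 kcal/mol too low, which counts as a hit.

Let us now go through the kinds of energy one at a time. With vibrations at their zero point, we write a barrier that comes to 19.1 kcal/mol in electronic energy with zero-point energy above the complex of the two partners at ωB97M-V/def2-TZVP//B3LYP-D3(BJ)/def2-SVP in the gas phase.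

The enthalpy of activation is the difference in heat content between the saddle point and the starting complex, with thermal motion counted in.

For that kind of energy, our board shows a barrier that comes to 18.0 kcal/mol in enthalpy above the complex of the two partners at ωB97M-V/def2-TZVP//B3LYP-D3(BJ)/def2-SVP in the gas phase.

Free energy comes next, and here we have a barrier that comes to 22.1 kcal/mol in free energy (harmonic, 1 atm) above the complex of the two partners at ωB97M-V/def2-TZVP//B3LYP-D3(BJ)/def2-SVP in the gas phase.

Seen as a shift, at B3LYP-D3(BJ)/def2-SVP in the gas phase, free energy (harmonic, 1 atm) in place of electronic energy raises the barrier, counted from the complex of the two partners, by 3.3 kcal/mol.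

Treating the low modes after Grimme, we write a barrier that comes to 20.9 kcal/mol in free energy (low modes after Grimme, 1 atm) above the complex of the two partners at ωB97M-V/def2-TZVP//B3LYP-D3(BJ)/def2-SVP in the gas phase.

The standard state is the last thing to change on the board, and there we have a barrier that comes to 22.1 kcal/mol in free energy (harmonic, 1 M) above the complex of the two partners at ωB97M-V/def2-TZVP//B3LYP-D3(BJ)/def2-SVP in the gas phase and a barrier that comes to 20.9 kcal/mol in free energy (low modes after Grimme, 1 M) above the complex of the two partners at ωB97M-V/def2-TZVP//B3LYP-D3(BJ)/def2-SVP in the gas phase.

Now we turn to where the step leads.

The path shows a reaction energy that comes to -41.7 kcal/mol in electronic energy between the minima at the two ends of the path at B3LYP-D3(BJ)/def2-SVP in the gas phase.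

We also have a reaction energy that comes to -45.3 kcal/mol in electronic energy between the minima at the two ends of the path at ωB97M-V/def2-TZVP//B3LYP-D3(BJ)/def2-SVP in the gas phase.

The blind forecast of -45.0 kcal/mol for the reaction energy in electronic energy between the minima at the two ends of the path at ωB97M-V/def2-TZVP//B3LYP-D3(BJ)/def2-SVP in the gas phase turned out 0.3 kcal/mol too high, which counts as a hit.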